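Which bonds have to be made and broken in `Cc1ccc([C:7]#[N+:3][CH-:1]/[CH:5]=[CH:2]/C)cc1>>Cc1ccc([C:7]2=[N:3][CH:1]=[CH:5][C@@H:2]2C)cc1`?

Of the bonds to make and break, the drawing has one: C7-C2 forms. As drawn, from left to right, this step is a 1,5-electrocyclisation of a C-vinyl nitrile ylide. The reactant is an open chain that runs from C7 through N3, C1 and C5 to C2. At one end, C7 carries a para-methylphenyl group and is triple-bonded to N3, which bears the formal positive charge. N3 is joined to C1, a carbon with one hydrogen and the formal negative charge. C1 is singly bonded to C5, and C5 is double-bonded to C2. At the other end, C2 carries one hydrogen and a methyl group. C7-C2 closes a five-membered ring made of C7, N3, C1, C5 and C2. C1-C5 rises to a double bond, and C5-C2 drops to a single bond. In the product, C7 bears a double bond to N3, C2 is a stereocentre, and both formal charges are gone.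

On geometries from B3LYP-D3(BJ)/def2-SVP throughout: electronic energies in the gas phase, with barriers from the reactant at its lowest located minimum. -2.6 kcal/mol: by so much this step's barrier moves from B3LYP/def2-SVP, 14.6 kcal/mol, to B3LYP-D3(BJ)/def2-SVP, 12.0 kcal/mol. Computed alike, 145 steps of its class show a median move of -1.1 kcal/mol; eight of ten are found in the span from -2.5 kcal/mol to -0.3 kcal/mol: this step lies under the lower end of that span. The class moves by -1.1 kcal/mol in the median, by less than its allowance; on a single step the median may help or not; take what B3LYP/def2-SVP gives for the barrier of a next step computed alike, add the class's median, and the result estimates the B3LYP-D3(BJ)/def2-SVP barrier within an allowance of 1.4 kcal/mol: no fewer than eight of ten counted steps lay within the allowance. Left as it stands, this step's 14.6 kcal/mol at B3LYP/def2-SVP lies 2.6 kcal/mol from its barrier at B3LYP-D3(BJ)/def2-SVP; with the median added the sum reads 13.5 kcal/mol and misses by 1.5 kcal/mol: outside the allowance. This step belongs to the 145 steps counted.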